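Which bonds are new and which are lost in `O=c1o[cH:2][cH:7][cH:6][cH:4]1.O=C/[CH:3]=[CH:9]/Cl>>O=C[C@H:3]1[C@@H:4]2C(=O)O[C@@H:2]([CH:7]=[CH:6]2)[C@@H:9]1Cl`, and what sits at the reacting atoms?

The step drawn here, read from left to right, is a Diels-Alder reaction of a 2-pyrone with an alkene.

C2 carries the ring oxygen and C4 the ring's carbonyl carbon, with one hydrogen on each; C3 carries the formyl group and C9 the chlorine, also with one hydrogen on each. The left side has two molecules. The pyrone `O=c1[cH:4][cH:6][cH:7][cH:2]o1` is a six-membered ring of five carbons and one oxygen, with a carbonyl group on the carbon next to that oxygen. The alkene `O=C/[CH:3]=[CH:9]/Cl` is an open chain with a chlorine at one end of its double bond and a formyl group at the other. The right side has one molecule, the bicyclic compound `O=C[C@@H:3]1[C@@H:9](Cl)[C@@H:2]2[CH:7]=[CH:6][C@H:4]1C(=O)O2`. Its two bridgehead carbons, C2 and C4, are joined by three bridges of two atoms each: C7 and C6; C9 and C3; and the ring oxygen with the carbonyl carbon. Two bonds form: C4-C3 and C2-C9. C3-C9 drops to a single bond, C4-C6 drops to a single bond, C7-C2 drops to a single bond, and C6-C7 rises to a double bond. No two bonded atoms of the left side stand unbonded on the right. Each of C2, C3, C4 and C9 is a stereocentre as drawn in the product.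

Only the level of the energy changes: the geometries are those of B3LYP-D3(BJ)/def2-SVP; a reaction energy is the difference between the separate, relaxed molecules of the two sides; the comparison is of electronic energies in the gas phase. From B3LYP/def2-SVP to B3LYP-D3(BJ)/def2-SVP this step's reaction energy goes from -12.6 kcal/mol to -22.4 kcal/mol: a shift of -9.8 kcal/mol. For this class (317 counted steps), the median shift is -10.4 kcal/mol and eight of ten fall between -12.2 kcal/mol and -8.8 kcal/mol; this step is among those counted and lies inside that span. For a further step in this class, take 10.4 kcal/mol off the value at B3LYP/def2-SVP, and the result estimates its reaction energy at B3LYP-D3(BJ)/def2-SVP; the margin is 1.8 kcal/mol, as far as that span reaches from the median; that margin is on the change of level alone. Applied to this step, the rule turns -12.6 kcal/mol into -23.0 kcal/mol (less 10.4 kcal/mol), where B3LYP-D3(BJ)/def2-SVP gives -22.4 kcal/mol, 0.6 kcal/mol away, inside the margin.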